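To the forecaster the drawn structures showed a cycloaddition in which a cyclic diene should add across the double bond of a nitroalkene. The drawing fixes the bookkeeping. In the labelled reaction `N#C[C:8]1=[CH:4]CC[CH:1]=[CH:3]1.O=[N+]([O-])[CH:5]=[CH2:7]>>N#C[C:8]1=[CH:3][C@@H:1]2CC[C@H:4]1[C@@H:5]([N+](=O)[O-])[CH2:7]2` the bonds C4-C5 and C1-C7 form, and a bicyclic skeleton results. Partner A is `N#C[C:8]1=[CH:4]CC[CH:1]=[CH:3]1`, which bears C1, C3, C4 and C8, and partner B is `[CH2:7]=[CH:5][N+](=O)[O-]`, which bears C5 and C7. The cyano group stands on C8, next to C4, and the nitro group stands on C5.

The forecaster reasoned that the ring keeps the diene ready for addition, so that no conformational price should be due. It reasoned further that the cyano group would draw electron density out of the diene, and that the nitro group would be a still stronger acceptor. Both partners were thought to be electron poor, so the forecaster expected a weakened donor-acceptor match and a barrier above that of a plain cyclic diene with a nitroalkene. For the lengths, the forecaster argued that the nitro group should make C7 the electrophilic end of the alkene. The cyano group on C8 was expected to weaken C4 as a donor, which should leave C1 as the nucleophilic end of the diene. The forecaster concluded that C1-C7 would be the closer contact at the transition state and that C4-C5 would stay clearly longer. With one bond pictured as advanced and the other as just starting, the forecaster judged that the transition state would be central.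

Now the calculation, beginning with the geometry. The path runs in one stage, and the reacting atoms form a ring of six atoms in the exo arrangement. The optimised saddle point has C4-C5 at 2.38 Å at the transition state. The forecast of 2.60 Å for C4-C5 is 0.22 Å longer than the calculated value. The other new contact is C1-C7 at 2.19 Å. For this bond, the forecast of 2.08 Å for C1-C7 is 0.11 Å shorter than the calculated value and counts as a hit. Both bonds end alike, with C4-C5 at 1.55 Å at the product end of the path and C1-C7 at 1.55 Å.

The height of the saddle point needs a convention: the level is M06-2X/def2-TZVP//B3LYP-D3(BJ)/def2-SVP in the gas phase and the energies are given in enthalpy, unless something else is named; a barrier is counted from the separated molecules. The outcome depends on the functional: on the geometries optimised at B3LYP-D3(BJ)/def2-SVP, the saddle point's and those of the minima on both sides, the barrier in enthalpy above the separated molecules in the gas phase comes to 10.3 kcal/mol at B3LYP-D3(BJ)/def2-SVP, 21.0 kcal/mol at B3LYP/6-31G(d), 12.5 kcal/mol at PBE0-D3(BJ)/def2-TZVP, 18.2 kcal/mol at ωB97M-V/def2-TZVP and 16.8 kcal/mol at M06-2X/def2-TZVP. On the last of these values, the blind forecast of 19.0 kcal/mol for the barrier in enthalpy above the separated molecules at M06-2X/def2-TZVP//B3LYP-D3(BJ)/def2-SVP in the gas phase lies 2.2 kcal/mol over the calculated value.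

What remains is the position of the saddle point between the two ends of the path. Here by bond order is meant the Wiberg bond order in the IAO basis, by charge the IAO charge, at B3LYP-D3(BJ)/def2-SVP. By that count C4-C5 has made 28% of its change in bond order at the transition state, and C1-C7 has made 38% of its change in bond order. In the calculation, on average the two forming bonds stand at 33% of their change in bond order. The blind forecast that the transition state would be central does not hold: the transition state is early.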